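Notes to self on what "the barrier" of this cycloaddition means. Start from the drawing. The dipole `Cl[C:5]#[N+:6][O-:8]` carries a chlorine on C5, with N6 and O8 in line behind it. The quinone `O=C1C=CC(=O)[CH:4]=[C:9]1Br` has two ring double bonds; the reacting one is C4-C9, where C4 carries a hydrogen, C9 carries the bromine, and each of the two carbons sits next to a carbonyl group. C5-C4 forms and O8-C9 forms, giving `O=C1C=CC(=O)[C@@H:4]2[C:5](Cl)=[N:6][O:8][C@:9]12Br`, a five-membered ring fused onto the six-membered one. The reacting atoms form a ring of five atoms at the transition state.

The forecaster reasoned that the chlorine should make the dipole reactive at carbon. It reasoned that a double bond between two carbonyl groups should pair well with such a dipole, so the climb was expected to stay beneath that for a plain alkene. For the reaction energy the forecaster argued that trading two pi bonds for two sigma bonds should release a lot of energy. It thought that lost conjugation with the carbonyl groups and the quaternary carbon bearing bromine would take something off that release.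

Convention before any number: the level is ωB97M-V/def2-TZVP//B3LYP-D3(BJ)/def2-SVP in the gas phase and the energies are given in electronic energy, unless something else is named; a barrier is counted from the separated molecules. At the saddle point the calculation gives a barrier in electronic energy above the separated molecules at ωB97M-V/def2-TZVP//B3LYP-D3(BJ)/def2-SVP in the gas phase that comes to 6.7 kcal/mol. The blind forecast of 11.0 kcal/mol for the barrier in electronic energy above the separated molecules at ωB97M-V/def2-TZVP//B3LYP-D3(BJ)/def2-SVP in the gas phase came out 4.3 kcal/mol too high. For the product side I note a -51.4 kcal/mol reaction energy in electronic energy between the separate, relaxed molecules of the two sides at ωB97M-V/def2-TZVP//B3LYP-D3(BJ)/def2-SVP in the gas phase. On that quantity, the blind forecast of -36.0 kcal/mol for the reaction energy in electronic energy between the separate, relaxed molecules of the two sides at ωB97M-V/def2-TZVP//B3LYP-D3(BJ)/def2-SVP in the gas phase came out 15.4 kcal/mol too high.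

Now the kinds of energy, one after another. With zero-point energy the same saddle point shows a barrier in electronic energy with zero-point energy above the separated molecules at ωB97M-V/def2-TZVP//B3LYP-D3(BJ)/def2-SVP in the gas phase that comes to 7.3 kcal/mol. Next comes a barrier in enthalpy above the separated molecules at ωB97M-V/def2-TZVP//B3LYP-D3(BJ)/def2-SVP in the gas phase that comes to 6.5 kcal/mol. The free energy of activation is the free energy of the transition state minus that of the starting molecules, at a stated temperature and standard state. The plain harmonic treatment yields a barrier in free energy (harmonic, 1 atm) above the separated molecules at ωB97M-V/def2-TZVP//B3LYP-D3(BJ)/def2-SVP in the gas phase that comes to 22.1 kcal/mol. As a shift, going from electronic energy to free energy (harmonic, 1 atm) at B3LYP-D3(BJ)/def2-SVP in the gas phase raises the barrier, counted from the separated molecules, by 15.5 kcal/mol. Treating the low modes differently leaves a barrier in free energy (low modes after Grimme, 1 atm) above the separated molecules at ωB97M-V/def2-TZVP//B3LYP-D3(BJ)/def2-SVP in the gas phase that comes to 20.9 kcal/mol. Changing the standard state as well ends at a barrier in free energy (low modes after Grimme, 1 M) above the separated molecules at ωB97M-V/def2-TZVP//B3LYP-D3(BJ)/def2-SVP in the gas phase that comes to 19.0 kcal/mol.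

Then the level of theory, same geometries throughout: on the geometries optimised at B3LYP-D3(BJ)/def2-SVP, the saddle point's and those of the minima on both sides, the barrier in electronic energy above the separated molecules in the gas phase comes to 1.5 kcal/mol at B3LYP-D3(BJ)/def2-SVP, 10.3 kcal/mol at M06-2X/def2-TZVP, 4.4 kcal/mol at PBE0-D3(BJ)/def2-TZVP and 6.7 kcal/mol at ωB97M-V/def2-TZVP. Against the geometry's own level, in electronic energy in the gas phase, the change from B3LYP-D3(BJ)/def2-SVP to M06-2X/def2-TZVP//B3LYP-D3(BJ)/def2-SVP raises the barrier, counted from the separated molecules, by 8.9 kcal/mol. Likewise, in electronic energy in the gas phase, the change from B3LYP-D3(BJ)/def2-SVP to PBE0-D3(BJ)/def2-TZVP//B3LYP-D3(BJ)/def2-SVP raises the barrier, counted from the separated molecules, by 3.0 kcal/mol.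

Solvent models come at the end. For acetonitrile, going from the gas phase to the SMD (solvation model based on density) continuum model of acetonitrile at B3LYP-D3(BJ)/def2-SVP, in electronic energy, moves the barrier, counted from the separated molecules, by 0.8 kcal/mol, which counts as about the same. For toluene, going from the gas phase to the SMD (solvation model based on density) continuum model of toluene at B3LYP-D3(BJ)/def2-SVP, in electronic energy, raises the barrier, counted from the separated molecules, by 1.2 kcal/mol.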